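Student: Which bonds change when this allylic thiocyanate rearranges, and how high is the barrier?

Tutor: Look at the groups around the reacting atoms in `COC[C@H:5]([CH:9]=[CH2:8])[S:7][C:1]#[N:4]>>COC/[CH:5]=[CH:9]/[CH2:8][N:4]=[C:1]=[S:7]`. As drawn, from left to right, this step is a [3,3]-sigmatropic rearrangement of an allylic cyanate or thiocyanate to an isocyanate or isothiocyanate. In the reactant, C5 is a stereocentre carrying a methoxymethyl group, one hydrogen, the sulfur S7 and a vinyl group, whose carbons are C9 and the methylene end C8. S7 bears the cyano group, in which C1 is triple-bonded to N4. S7-C5 breaks and N4-C8 forms. C5-C9 rises to a double bond, drawn trans in the product, and C9-C8 drops to a single bond. C1-S7 rises to a double bond, and N4-C1 drops to a double bond. The product is an isothiocyanate whose nitrogen N4 is bonded to C8, with the methoxymethyl group on the alkene carbon C5. At the saddle point the reacting atoms form a ring of six atoms. Every structure stays as optimised in the gas phase; a solvent model changes the energy alone; the barriers told here are electronic energies, all at B3LYP-D3(BJ)/def2-SVP; a barrier is counted from the reactant at its lowest located minimum. The barrier of this step is 18.6 kcal/mol in a conductor-like polarizable continuum model of acetonitrile, 17.7 kcal/mol in the SMD (solvation model based on density) continuum model of acetonitrile; that makes a shift of -0.9 kcal/mol. Among the steps counted for the class, 384 in all, the median shift of the barrier is -0.7 kcal/mol; eight of ten lie between -1.3 kcal/mol and -0.3 kcal/mol; this step, itself counted, lies within that span. When a further step of the class is taken up, take 0.7 kcal/mol off its barrier in the conductor-like model of acetonitrile to estimate the one in the SMD model of acetonitrile; the margin that goes with the estimate is 0.6 kcal/mol (so far does the span reach from its median); the margin is on the shift alone, not on how true either model is; the margin of this class is larger than half of its median shift (0.6 kcal/mol against 0.7 kcal/mol): in eight of ten counted steps the barrier shifts the same way, by -1.3 kcal/mol at one end and -0.3 kcal/mol at the other. With this step's own numbers the rule reads 18.6 kcal/mol less 0.7 kcal/mol, or 17.9 kcal/mol; in the SMD model of acetonitrile the calculation finds 17.7 kcal/mol, so that 0.2 kcal/mol lies between the two, inside the margin; the barrier in the conductor-like model of acetonitrile, left as it is, lies 0.9 kcal/mol from the value computed in the SMD model of acetonitrile. On the same geometries the more reliable ωB97M-V/def2-TZVP puts this step's gas-phase barrier 9.1 kcal/mol higher than B3LYP-D3(BJ)/def2-SVP does.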